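In `C[C:4](=[O:9])[C:1](c1ccncc1)=[C:2]=[O:6].C[C:7]#[CH:5]>>C[c:4]1[o:9][cH:5][c:7](C)[c:2](=[O:6])[c:1]1-c1ccncc1`, the molecule on the left carries the atoms O9, C4, C1 and C2 in a chain. C4 is the carbonyl carbon of an acetyl group, with a methyl group on it. C1 bears a pyridine ring, and C2 is the ketene carbon, joined to O6. In the alkyne `[CH:5]#[C:7]C`, C7 carries a methyl group, C5 carries a hydrogen, and a triple bond joins them. On the right, O9 is bonded to C5 and C2 is bonded to C7. Two bonds form, O9-C5 and C2-C7. C4-C1 rises to a double bond, while O9-C4 and C1-C2 each drop to a single bond and C5-C7 drops to a double bond.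

The step drawn here, read from left to right, is a [4+2] cycloaddition of an alpha-oxoketene with an alkyne to a 4H-pyran-4-one.

How high is the barrier of this step, and what exactly does that number count? Does it stay put from one kind of energy to the next, and from one method to the next?

Unless something else is named, an energy here is an electronic energy at ωB97M-V/def2-TZVP on geometries from B3LYP-D3(BJ)/def2-SVP in the gas phase, and a barrier is counted from the separated molecules. On that footing, the step has a 24.5 kcal/mol barrier in electronic energy above the separated molecules at ωB97M-V/def2-TZVP//B3LYP-D3(BJ)/def2-SVP in the gas phase.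

What happens once zero-point vibration enters? The saddle point then stands at a 25.7 kcal/mol barrier in electronic energy with zero-point energy above the separated molecules at ωB97M-V/def2-TZVP//B3LYP-D3(BJ)/def2-SVP in the gas phase.

And the enthalpy? Here the step has a 25.1 kcal/mol barrier in enthalpy above the separated molecules at ωB97M-V/def2-TZVP//B3LYP-D3(BJ)/def2-SVP in the gas phase.

What about the free energy? The free energy of activation is the free energy of the saddle point minus that of the starting molecules, each taken in the same standard state. For this step the calculation yields a 37.7 kcal/mol barrier in free energy (harmonic, 1 atm) above the separated molecules at ωB97M-V/def2-TZVP//B3LYP-D3(BJ)/def2-SVP in the gas phase. On the geometry's own level, going from electronic energy to free energy (harmonic, 1 atm) at B3LYP-D3(BJ)/def2-SVP in the gas phase raises the barrier, counted from the separated molecules, by 13.2 kcal/mol.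

How much hangs on the treatment of low modes? The step now shows a 37.9 kcal/mol barrier in free energy (low modes after Grimme, 1 atm) above the separated molecules at ωB97M-V/def2-TZVP//B3LYP-D3(BJ)/def2-SVP in the gas phase.

And the standard state? Its change brings a 35.8 kcal/mol barrier in free energy (harmonic, 1 M) above the separated molecules at ωB97M-V/def2-TZVP//B3LYP-D3(BJ)/def2-SVP in the gas phase. With the other treatment of the low modes, the step has a 36.0 kcal/mol barrier in free energy (low modes after Grimme, 1 M) above the separated molecules at ωB97M-V/def2-TZVP//B3LYP-D3(BJ)/def2-SVP in the gas phase.

What do other methods make of the same geometries? The barrier in electronic energy above the separated molecules in the gas phase, always with the saddle point and the minima on both sides as optimised at B3LYP-D3(BJ)/def2-SVP, comes to 18.4 kcal/mol at B3LYP-D3(BJ)/def2-SVP, 21.6 kcal/mol at B3LYP-D3(BJ)/def2-TZVP, 21.9 kcal/mol at M06-2X/6-31G(d), 26.1 kcal/mol at M06-2X/def2-TZVP and 24.5 kcal/mol at ωB97M-V/def2-TZVP.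

How large is each shift against the geometry's own level? Going from B3LYP-D3(BJ)/def2-SVP to B3LYP-D3(BJ)/def2-TZVP//B3LYP-D3(BJ)/def2-SVP, in electronic energy in the gas phase, raises the barrier, counted from the separated molecules, by 3.2 kcal/mol. Likewise, going from B3LYP-D3(BJ)/def2-SVP to M06-2X/6-31G(d)//B3LYP-D3(BJ)/def2-SVP, in electronic energy in the gas phase, raises the barrier, counted from the separated molecules, by 3.5 kcal/mol. In the same way, going from B3LYP-D3(BJ)/def2-SVP to M06-2X/def2-TZVP//B3LYP-D3(BJ)/def2-SVP, in electronic energy in the gas phase, raises the barrier, counted from the separated molecules, by 7.7 kcal/mol.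

Where does the step lead? The step has a reaction energy in electronic energy between the minima at the two ends of the path at B3LYP-D3(BJ)/def2-SVP in the gas phase that comes to -59.2 kcal/mol. The step also shows a reaction energy in electronic energy between the minima at the two ends of the path at ωB97M-V/def2-TZVP//B3LYP-D3(BJ)/def2-SVP in the gas phase that comes to -53.2 kcal/mol.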